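Two bonds have to break in `C=[CH:6][N:3](C)[C:1](=O)[NH2:2]`: N3-C6 breaks and C1-N2 breaks. One bond is new: N2-C6 forms. The whole change is `C=[CH:6][N:3](C)[C:1](=O)[NH2:2]>>C[N:3]=[C:1]=O.C=[CH:6][NH2:2]`.

Read off the drawing, N3 carries three carbon groups: a methyl group, the vinyl carbon C6 and the carbonyl carbon C1. C1 also holds the amino nitrogen N2. In the products, C6 sits on N2, giving `C=[CH:6][NH2:2]`, and N3 keeps its methyl group and C1, giving `C[N:3]=[C:1]=O`. The vinyl group and the amino group have left their old partners and bonded to each other. The bond N3-C1 is single in the reactant and rises to a double bond in the product. The four reacting atoms, C1, N2, C6 and N3, close a ring of four atoms at the transition state.

How close has N2 come to C6 in that ring, and how stretched are the two bonds that are given up? The calculation gives 1.64 Å for N2-C6 and 1.75 Å for N3-C6 and 1.56 Å for C1-N2 at the transition state. All three contacts are still of bonding length, which raises the next question: how strong is each one there?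

A word on the measures used: the bond orders are of Wiberg's kind, in the IAO basis and the charges are IAO charges, at B3LYP-D3(BJ)/def2-SVP on the data set's geometries. The calculation gives N2-C6 with a bond order of 0.72 at the transition state, N3-C6 with a bond order of 0.57 and C1-N2 with a bond order of 0.76. The ring's fourth side appears as N3-C1 with a bond order of 1.40.

How far has each bond come between its reactant and product values? According to the calculation, N2-C6 has made 61% of its change in bond order at the transition state, and C1-N2 has made 34% of its change in bond order. For the new bond against the carbonyl-amino bond, the calculation finds that N2-C6 is further along than C1-N2 at the transition state. For the vinyl bond, the calculation finds that N3-C6 has made 48% of its change in bond order at the transition state. Does the saddle point look like the reactant or like the products? By the calculation, the three forming and breaking bonds have made 48% of their change in bond order on average at the transition state, and the saddle point is central.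

What does this four-membered arrangement cost? A convention for the energies: unless something else is named, an energy here is an electronic energy at B3LYP-D3/TZVP in the gas phase, and a barrier is counted from the reactant as the data set optimised it on its own. The energies are the RGD1 data set's own, at B3LYP-D3/TZVP; the set assigned the saddle point to this reaction with a trained classifier and reports no path followed from it at a DFT level; bond orders and charges are ours, at B3LYP-D3(BJ)/def2-SVP on the data set's geometries. The calculation gives a barrier of 70.4 kcal/mol in electronic energy at B3LYP-D3/TZVP in the gas phase (above the reactant as the data set optimised it on its own). How do the two sides compare? The calculation gives a reaction energy of 20.9 kcal/mol in electronic energy at B3LYP-D3/TZVP in the gas phase (between the molecules of the two sides, each as the data set optimised it on its own). For the back reaction, in which the two products join again, the calculation gives a reverse barrier of 49.5 kcal/mol in electronic energy at B3LYP-D3/TZVP in the gas phase (above the separate products, each as the data set optimised it on its own).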